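In `CC(C)C/[CH:6]=[CH:7]/[O:2][CH2:4][C:3]#[CH:8]>>CC(C)C[C@@H:6]([CH:8]=[C:3]=[CH2:4])[CH:7]=[O:2]`, C6-C8 forms. O2-C4 breaks. As drawn, from left to right, this step is a propargyl Claisen-type [3,3]-sigmatropic rearrangement to an allene. The reactant is an ether: O2 links the alkene carbon C7 to the methylene carbon C4. C7 carries one hydrogen and is double-bonded to C6, which carries one hydrogen and an isobutyl group. C4 is bonded to C3, and C3 is triple-bonded to the terminal alkyne carbon C8, which carries one hydrogen. The six reacting atoms make an open chain, running C6, C7, O2, C4, C3, C8, and the new bond joins its two ends. The product is an aldehyde that bears an allene on C6. O2 is now bonded to C7 alone: C7-O2 rises to a double bond, and C7 becomes the formyl carbon. C6-C7 drops to a single bond. C4-C3 rises to a double bond and C3-C8 drops to a double bond. C8, C3 and C4 make up the allene, with C3 at its centre and C4 as its methylene end. C6 now bears four different groups: hydrogen, isobutyl, the formyl carbon C7 and the allene carbon C8. It is a stereocentre, drawn with one configuration. Each reaction energy is taken between the reactant and the product, each at its lowest located minimum; the geometries come from B3LYP-D3(BJ)/def2-SVP and stay the same at both levels; the comparison is of electronic energies in the gas phase. At M06-2X/def2-TZVP this step's reaction energy is -18.7 kcal/mol; at ωB97M-V/def2-TZVP it is -21.6 kcal/mol: a shift of -2.9 kcal/mol. For this class (197 counted steps), the same change of level shifts the reaction energy by -3.1 kcal/mol in the median, by -3.8 kcal/mol to -2.7 kcal/mol in eight of ten; among those counted, this step lies inside that span. As to a further step of the class, the reaction energy at ωB97M-V/def2-TZVP is estimated as the one at M06-2X/def2-TZVP less 3.1 kcal/mol, give or take 0.7 kcal/mol (how far that span reaches from its median); such a margin covers the move from one level to the other and says nothing of the error left at the second. This step by the rule: -18.7 kcal/mol less 3.1 kcal/mol comes to -21.8 kcal/mol, where ωB97M-V/def2-TZVP gives -21.6 kcal/mol, 0.2 kcal/mol away, inside the margin.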